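`Fc1cccc([N:9]=[N+:8]=[N-:5])c1.C/[CH:7]=[CH:4]\[N+](=O)[O-]`

How high is the barrier of the step below at three levels of theory, and how far does each of the other levels stand from the level at which the geometry was found?

The ring in which the bonds change, the ring of the reacting atoms at the saddle point, has five atoms: N9, N8 and N5 from one molecule, C4 and C7 from the other. They belong to this reaction: `Fc1cccc([N:9]=[N+:8]=[N-:5])c1.C/[CH:7]=[CH:4]\[N+](=O)[O-]>>C[C@@H:7]1[N:5]=[N:8][N:9](c2cccc(F)c2)[C@@H:4]1[N+](=O)[O-]`. The step drawn here, read from left to right, is a 1,3-dipolar cycloaddition of an azide to an alkene.

The drawing gives the changes. N9 carries the fluorophenyl ring, N8 is the middle atom of the azide chain, and N5 is its free end. C4 bears the nitro group and C7 the methyl group. Two bonds form, N9-C4 and N5-C7. C4-C7 drops to a single bond, and N9-N8 drops to a single bond. The drawn product is a ring of five atoms with a double bond between N5 and N8.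

The saddle point and the minima on both sides were optimised at B3LYP-D3(BJ)/def2-SVP in the gas phase, and each other level is a single point on those structures. What barrier does each level give, and what is the energy of the whole step?

What follows is electronic energy at B3LYP-D3(BJ)/def2-SVP in the gas phase, with each barrier counted from the separated molecules, wherever nothing else is named. The answer opens with the geometry's own level, where the step has a barrier that comes to 12.4 kcal/mol in electronic energy above the separated molecules at B3LYP-D3(BJ)/def2-SVP in the gas phase. The first single point yields a barrier that comes to 10.9 kcal/mol in electronic energy above the separated molecules at B3LYP-D3(BJ)/6-31G(d)//B3LYP-D3(BJ)/def2-SVP in the gas phase. The second single point yields a barrier that comes to 16.8 kcal/mol in electronic energy above the separated molecules at B3LYP-D3(BJ)/def2-TZVP//B3LYP-D3(BJ)/def2-SVP in the gas phase.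

Now the reaction energies, in the same order of levels. The calculation arrives at a reaction energy that comes to -29.9 kcal/mol in electronic energy between the separate, relaxed molecules of the two sides at B3LYP-D3(BJ)/def2-SVP in the gas phase. The first single point yields a reaction energy that comes to -30.7 kcal/mol in electronic energy between the separate, relaxed molecules of the two sides at B3LYP-D3(BJ)/6-31G(d)//B3LYP-D3(BJ)/def2-SVP in the gas phase. The second yields a reaction energy that comes to -23.1 kcal/mol in electronic energy between the separate, relaxed molecules of the two sides at B3LYP-D3(BJ)/def2-TZVP//B3LYP-D3(BJ)/def2-SVP in the gas phase.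

How far does each single point stand from the geometry's own level for the barrier? Going from B3LYP-D3(BJ)/def2-SVP to B3LYP-D3(BJ)/6-31G(d)//B3LYP-D3(BJ)/def2-SVP, in electronic energy in the gas phase, lowers the barrier, counted from the separated molecules, by 1.5 kcal/mol. Finally, going from B3LYP-D3(BJ)/def2-SVP to B3LYP-D3(BJ)/def2-TZVP//B3LYP-D3(BJ)/def2-SVP, in electronic energy in the gas phase, raises the barrier, counted from the separated molecules, by 4.4 kcal/mol. Outside that comparison, ωB97M-V/def2-TZVP, which benchmarks usually find more accurate, gives this step a barrier of 18.7 kcal/mol and a reaction energy of -34.1 kcal/mol on the same geometries.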